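In `[CH:3]#[N+:2][S-:7].CC[C:1]#[C:6]C(=O)OC>>CC[c:1]1[s:7][n:2][cH:3][c:6]1C(=O)OC`, a hydrogen is the only group on C3, and N2 and S7 carry no group at all beyond the chain that links them. The partner `[CH:3]#[N+:2][S-:7]` is a nitrile sulfide, an open chain of three heavy atoms, C3, N2 and S7, with the positive formal charge on N2 and the negative one on S7. The other partner, `CC[C:1]#[C:6]C(=O)OC`, is an unsymmetrical alkyne: C1 bears an ethyl group, and C6 bears a methyl ester group whose carbonyl carbon is attached directly to C6. Neither alkyne carbon has a hydrogen.

Two orientations can be drawn for this pair: C3 meets C1 in one and C6 in the other. The one drawn joins C3 to C6 and S7 to C1. The ester-bearing carbon ends up bonded to the carbon that carries the hydrogen, and the ethyl-bearing carbon ends up bonded to sulfur. In the product `CC[c:1]1[s:7][n:2][cH:3][c:6]1C(=O)OC`, the atoms C1, S7, N2, C3 and C6 make up a five-membered ring in which sulfur and nitrogen remain neighbours, with N2 between S7 and C3. The ethyl group stands on C1, next to sulfur, and the ester group stands on C6, next to the ring carbon that keeps its hydrogen. The product as drawn bears no formal charge.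

Two bonds form in this step, C3-C6 and S7-C1, and no bond breaks. Both C3-N2 and C6-C1 are triple as drawn in the reactants and are ring bonds in the product. The drawings settle the connectivity; the height of the barrier is a matter for the calculation.

Each number in a solvent rests on single points at the gas-phase geometries, in electronic energy at B3LYP-D3(BJ)/def2-SVP, and is set against the gas phase; the barrier is counted from the complex of the two partners; up to 0.5 kcal/mol counts as about the same. For the step that joins these two molecules, the calculation finds a barrier of 14.5 kcal/mol in the gas phase. For acetonitrile, the conductor-like model raises the barrier by 0.1 kcal/mol; SMD lowers it by 0.2 kcal/mol: both count as about the same as in the gas phase. For toluene, the conductor-like model leaves the barrier unchanged to the tenth of a kcal/mol; SMD raises it by 0.1 kcal/mol: both count as about the same as in the gas phase. Acetonitrile and toluene leave the barrier about where the other does, 0.1 kcal/mol apart, both in the conductor-like model. The charges are IAO charges. The labelled atoms are C1 and C6 of the alkyne and C3, N2 and S7 of the nitrile sulfide; C3-C6 and S7-C1 form at them, and C3-N2 and C6-C1 are no longer triple. At the transition state the labelled atoms bear about as much charge, signs aside, as at the reactant end of the path. Take 100 steps computed alike whose labelled atoms bear about as much charge, signs aside, at the transition state: acetonitrile in the conductor-like model lowers the barrier in 48 of them, leaves it about the same in 35 and raises it in 17; this step is among the 35 with about the same barrier; in SMD acetonitrile leaves this step's barrier about the same.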